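`CC(O)C1(C)N[CH:9]1[OH:1]`

H1-H9, C9-H9, O1-H1 and C9-O1: these are the bonds you have to watch in `CC(O)C1(C)N[CH:9]1[OH:1]>>CC(O)C1(C)N[C:9]1=[O:1].[H][H]`. The bonds that change in this step: a hydrogen-hydrogen bond forms, a carbon-hydrogen bond breaks, a hydrogen-oxygen bond breaks and a carbon-oxygen single bond becomes a double bond; the members of its class, steps that start from one molecule, drawn from two public data sets and recomputed here, share this pattern. Of a structure only the changing bonds, and which of them have an atom in common, decide on membership; 9 non-hydrogen atoms is the largest member's size.

What are you looking at on the left? A single molecule, built on a three-membered ring of two carbons and one nitrogen. The ring nitrogen carries a hydrogen. Its carbon neighbour C9 bears the hydrogen H9 and a hydroxyl group, made up of O1 and H1. The other ring carbon bears a methyl group and a side chain of two carbons, with a further hydroxyl group on the carbon attached to the ring.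

Where are the two hydrogens that have to meet? Two atoms lie between H1 and H9 as drawn, O1 and C9, and these two are bonded to each other. What has to happen to them? C9-H9 breaks, O1-H1 breaks, H1-H9 forms, and C9-O1 rises to a double bond. All four changes lie among the same four atoms. At the saddle point, H1, H9, C9 and O1 form a ring of four atoms. And what do you get on the right? C9 now bears O1 as a carbonyl oxygen and carries no hydrogen, and H1 and H9 leave as a hydrogen molecule.

B3LYP-D3(BJ)/def2-SVP for energies, geometries and harmonic frequencies alike, an ideal gas at 298.15 K and 1 atm; in this class one molecule passes through the saddle point, and barriers count from the minimum at the reactant end of the path. Three terms lead from the electronic barrier to the free energy of activation: zero-point energy, thermal enthalpy, and minus the temperature times the entropy, each as a change. This step's barrier: 90.4 kcal/mol in electronic energy, 83.1 kcal/mol in free energy; the correction is -7.3 kcal/mol. One molecule keeps its translation and nearly all its rotation: the entropy term alone comes to -0.4 kcal/mol. 102 steps of the class are counted: their median correction is -5.9 kcal/mol, and four of five run from -6.9 kcal/mol to -5.4 kcal/mol; this step's correction lies under that range. For a further step of the class: its electronic barrier less 5.9 kcal/mol, margin 1.0 kcal/mol: enough in at least four of five counted steps. Here: 90.4 kcal/mol less 5.9 kcal/mol leaves 84.5 kcal/mol, against 83.1 kcal/mol computed: 1.4 kcal/mol apart, outside the margin.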